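The drawing comes before any number: `FC(F)(F)[C:9]1=[CH:8][C@@H:1](c2ccccc2)[O:7]1>>FC(F)(F)[C:9](/[CH:8]=[CH:1]/c1ccccc1)=[O:7]`. The reactant on the left is a four-membered ring with one oxygen in it. Its ring atoms are O7, C9, C8 and C1. The trifluoromethyl group sits on C9, which is bonded to both O7 and C8. The phenyl group and a hydrogen sit on C1, which is also bonded to O7, and C8 carries one hydrogen. On the right the ring is open. O7-C1 breaks. O7-C9 rises to a double bond, C8-C1 rises to a double bond, and C9-C8 drops to a single bond. C1 is a stereocentre as drawn on the left, and on the right it is a carbon of a trans double bond.

The step drawn here, read from left to right, is a four-electron ring opening of a 2H-oxete.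

A sceptic wants to know what "the barrier" of this step refers to. How high is it? From what point is it counted? Does the number hold when the level of theory changes, and what does the medium do to it?

A height needs a convention: unless something else is named, an energy here is an electronic energy at ωB97M-V/def2-TZVP on geometries from B3LYP-D3(BJ)/def2-SVP in the gas phase, and a barrier is counted from the reactant at its lowest located minimum. In the calculation, the step has a 19.1 kcal/mol barrier in electronic energy above the reactant at its lowest located minimum at ωB97M-V/def2-TZVP//B3LYP-D3(BJ)/def2-SVP in the gas phase.

Is there another place to start the count? The path itself offers one, and from there the step has a 19.1 kcal/mol barrier in electronic energy above the minimum at the reactant end of the path at ωB97M-V/def2-TZVP//B3LYP-D3(BJ)/def2-SVP in the gas phase.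

Now the level of theory, on unchanged structures. Keeping the structures of the saddle point and of the minima on both sides as B3LYP-D3(BJ)/def2-SVP gave them, the barrier in electronic energy above the reactant at its lowest located minimum in the gas phase is 14.9 kcal/mol at B3LYP-D3(BJ)/def2-SVP, 12.5 kcal/mol at B3LYP-D3(BJ)/def2-TZVP, 17.1 kcal/mol at PBE0-D3(BJ)/def2-TZVP, 20.7 kcal/mol at ωB97X-D/def2-SVP and 19.1 kcal/mol at ωB97M-V/def2-TZVP.

What does each change do, set against the level that produced the geometries? With the same functional, going from B3LYP-D3(BJ)/def2-SVP to B3LYP-D3(BJ)/def2-TZVP//B3LYP-D3(BJ)/def2-SVP, in electronic energy in the gas phase, lowers the barrier, counted from the reactant at its lowest located minimum, by 2.4 kcal/mol. With another functional, going from B3LYP-D3(BJ)/def2-SVP to PBE0-D3(BJ)/def2-TZVP//B3LYP-D3(BJ)/def2-SVP, in electronic energy in the gas phase, raises the barrier, counted from the reactant at its lowest located minimum, by 2.2 kcal/mol. With a third functional, going from B3LYP-D3(BJ)/def2-SVP to ωB97X-D/def2-SVP//B3LYP-D3(BJ)/def2-SVP, in electronic energy in the gas phase, raises the barrier, counted from the reactant at its lowest located minimum, by 5.8 kcal/mol.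

Does a surrounding continuum move the number? Two models of one solvent answer this: going from the gas phase to a conductor-like polarizable continuum model of acetonitrile at B3LYP-D3(BJ)/def2-SVP, in electronic energy, lowers the barrier, counted from the reactant at its lowest located minimum, by 2.4 kcal/mol, and going from the gas phase to the SMD (solvation model based on density) continuum model of acetonitrile at B3LYP-D3(BJ)/def2-SVP, in electronic energy, lowers the barrier, counted from the reactant at its lowest located minimum, by 2.2 kcal/mol. The same two kinds of model come next for a second solvent: going from the gas phase to a conductor-like polarizable continuum model of toluene at B3LYP-D3(BJ)/def2-SVP, in electronic energy, lowers the barrier, counted from the reactant at its lowest located minimum, by 1.3 kcal/mol, and going from the gas phase to the SMD (solvation model based on density) continuum model of toluene at B3LYP-D3(BJ)/def2-SVP, in electronic energy, lowers the barrier, counted from the reactant at its lowest located minimum, by 1.3 kcal/mol.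

Where does the step lead?

The step has a -33.3 kcal/mol reaction energy in electronic energy between the minima at the two ends of the path at B3LYP-D3(BJ)/def2-SVP in the gas phase.

The path ends with a -27.6 kcal/mol reaction energy in electronic energy between the minima at the two ends of the path at ωB97M-V/def2-TZVP//B3LYP-D3(BJ)/def2-SVP in the gas phase.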